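A: Start with the groups on the reacting atoms of `[O:5]=[C:9](/[CH:2]=[CH:3]\[O:7][SiH3:8])c1cccc(F)c1`. O7 carries the silyl group and sits on C3, while C9 carries the carbonyl oxygen O5 and the fluorinated aryl ring. C2 lies between C3 and C9. The step as drawn is `Fc1cccc([C:9](=[O:5])/[CH:2]=[CH:3]\[O:7][SiH3:8])c1>>Fc1cccc(/[C:9]([O:5][SiH3:8])=[CH:2]/[CH:3]=[O:7])c1`.

B: Which bonds have to change?

A: O5-Si8 forms and O7-Si8 breaks. C9-C2 rises to a double bond, C3-O7 rises to a double bond, O5-C9 drops to a single bond and C2-C3 drops to a single bond. So silicon ends up on the oxygen at C9, and C3 becomes an aldehyde carbon.

A: As drawn, from left to right, this step is a 1,5-shift of a silyl group between the two oxygens of a silyl enol ether of a 1,3-dicarbonyl compound.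

B: What would one expect from the structures alone?

A: The forecaster pictured silicon passing through a five-coordinate arrangement with both oxygens attached. It reasoned that the cis geometry places O7 close to O5, and that the silyl group should cross easily. It also reasoned that silicon can be five-coordinate, and that O5-Si8 should change before O7-Si8. The forecaster judged the conjugation at the two ends to be nearly balanced, and that balance should give a central transition state. A single saddle point with no intermediate was expected, so the path would run in one stage.

B: Now the calculation. What are its terms?

A: Here the level is B3LYP-D3(BJ)/def2-SVP in the gas phase, energies are told in electronic energy and a barrier is measured from the minimum at the reactant end of the path, save where something else is named. Also, by bond order is meant the Wiberg bond order in the IAO basis, by charge the IAO charge.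

B: Where do O5-Si8 and O7-Si8 stand first?

A: The point at 24% of the stretch of the path in which the bonds change has an electronic energy at B3LYP-D3(BJ)/def2-SVP in the gas phase of 1.5 kcal/mol above the minimum at the reactant end of the path, with 2.15 Å for O5-Si8 (bond order 0.25), 1.77 Å for O7-Si8 (0.64).

B: Where does the transition state lie?

A: The transition state is reached at 58% of the stretch of the path in which the bonds change. The blind forecast that the transition state would be central holds: at the transition state the two forming and breaking bonds stand, on average, at 50% of their change in bond order; under 40% counts as early and over 60% as late, so it is central; the per cent of the stretch measures something else, the place on the way.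

B: Do O5-Si8 and O7-Si8 change together or one after the other?

A: The blind forecast that O5-Si8 would change before O7-Si8 along the path stays open: the calculation does not settle it.

B: And the shape of the energy profile?

A: The forecast that the path would run in one stage holds: the path runs in one stage.

B: How high is the climb?

A: A second functional on the same geometry gives a 5.9 kcal/mol barrier in electronic energy above the minimum at the reactant end of the path at ωB97M-V/def2-TZVP//B3LYP-D3(BJ)/def2-SVP in the gas phase. The geometry's own level gives a 5.6 kcal/mol barrier in electronic energy above the minimum at the reactant end of the path at B3LYP-D3(BJ)/def2-SVP in the gas phase. The blind forecast of 21.0 kcal/mol for the barrier in electronic energy above the minimum at the reactant end of the path at B3LYP-D3(BJ)/def2-SVP in the gas phase lies 15.4 kcal/mol over the calculated value.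

B: Where do O5-Si8 and O7-Si8 stand on the far side of the saddle point?

A: The point at 98% of the stretch of the path in which the bonds change has an electronic energy at B3LYP-D3(BJ)/def2-SVP in the gas phase of 1.2 kcal/mol above the minimum at the reactant end of the path, with 1.74 Å for O5-Si8 (bond order 0.67), 2.31 Å for O7-Si8 (0.18). The step as a whole comes with a reaction energy that comes to 0.9 kcal/mol in electronic energy between the minima at the two ends of the path at B3LYP-D3(BJ)/def2-SVP in the gas phase.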